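`CO[C:8]1=[C:1](Cl)[CH2:2][S:7](=O)(=O)[CH2:9]1>>CO[C:8]([C:1](Cl)=[CH2:2])=[CH2:9].O=[S:7]=O`

`CO[C:8]1=[C:1](OC(C)C)[CH2:2][S:7](=O)(=O)[CH2:9]1>>CO[C:8]([C:1](OC(C)C)=[CH2:2])=[CH2:9].O=[S:7]=O`

As drawn, from left to right, either reaction is a cheletropic loss of sulfur dioxide from a 3-sulfolene to a diene.

The single change between the two structures stands on C1: the chloro member carries a chlorine atom there, the isopropoxy member an isopropoxy group attached through its oxygen. The rest of the drawing is common to both. Each reactant is a five-membered ring of four carbon atoms and one sulfur atom, closed in the order S7, C2, C1, C8, C9. S7 bears two doubly bonded oxygen atoms and stands between the methylene carbons C2 and C9. C1 and C8 share the ring double bond, and C8 carries a methoxy group. In both reactions C2-S7 and C9-S7 break, and no new bond forms. C2-C1 rises to a double bond, C8-C9 rises to a double bond, and C1-C8 drops to a single bond. The varied group thus sits on neither end of a breaking bond: its carbon, C1, is next to C2, an atom that loses its bond to S7. The products are sulfur dioxide, which carries off S7, and an open-chain diene with methylene ends C2 and C9, bearing the varied group on C1 and the methoxy group on C8.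

No structure is optimised anew in the solvent model: the geometries are the gas-phase ones; the barriers are given in electronic energy, all of them at B3LYP-D3(BJ)/def2-SVP; for either member a barrier is the height above the reactant at its lowest located minimum; a gap is called only where it is larger than 1.0 kcal/mol. The chloro member comes to a barrier of 19.2 kcal/mol in the gas phase, the isopropoxy member to one of 18.1 kcal/mol: the isopropoxy member has the lower barrier, by 1.1 kcal/mol. In a conductor-like polarizable continuum model of toluene the barrier is 18.5 kcal/mol for the chloro member and 18.1 kcal/mol for the isopropoxy member; at 0.4 kcal/mol apart the two are too close to call. Going from the gas phase to the conductor-like model of toluene, the barrier of the chloro member moves by -0.7 kcal/mol, that of the isopropoxy member by 0.0 kcal/mol; with its sign, as the isopropoxy member's barrier less the chloro member's, the gap reads -1.1 kcal/mol and then -0.4 kcal/mol: a move of 0.7 kcal/mol. With 397 pairs of 293 reactions of this class counted, the same change of medium moves a barrier by 0.6 kcal/mol in the median and a pair's gap by 0.4 kcal/mol, sizes without sign; eight of ten gaps move by 0.8 kcal/mol or less; 225 of the pairs have a gap that is called in the gas phase: in the conductor-like model of toluene the order is kept in 197 of these, turned round in none and too close to call in 28; this pair is among those counted. Should a further pair of this class come up, the gap in the conductor-like model of toluene is usually found within 0.8 kcal/mol of the gap in the gas phase; a single barrier moves further, though by less than twice as much: 0.6 kcal/mol in the median against 0.4 kcal/mol; these numbers are on the change of medium alone, not on how true the continuum model is. Worked on this pair: a move of 0.7 kcal/mol, within the allowance of 0.8 kcal/mol; the pair's order, called in the gas phase, comes too close to call in the conductor-like model of toluene.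

How often such an estimate holds was counted on some computed cases of the class; for further cases it may hold less often.

B3LYP-D3(BJ)/def2-SVP puts the gas-phase barriers too low: on the same geometries ωB97M-V/def2-TZVP gives 32.1 kcal/mol for the chloro member and 32.4 kcal/mol for the isopropoxy member. By those values the two barriers are too close to rank.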